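The question is which course the step `C/[CH:4]=[C:9](\N)[CH2:7][C:2]#N>>C[CH:4]([C:2]#N)[C:9](N)=[CH2:7]` takes along its path and how high its barrier stands.

In the reactant, C4 carries a methyl group and is double-bonded to C9. The amino group sits on C9, which also joins C7, a methylene carbon. C7 holds the cyano group through its carbon, C2. In the drawn product, C2 is bonded to C4, which keeps its methyl group, and C7 is a methylene end double-bonded to C9. Reading the two sides against each other, C4-C2 forms and C7-C2 breaks, while C7-C9 rises to a double bond and C9-C4 drops to a single bond.

From these structures one would expect a single event, with no intermediate and no plateau on the way. The forecaster reasoned that electron density from the nitrogen would support the allyl fragment while C7-C2 stretched, and that the cyano group would take up the departing electron pair. It reasoned that the transition state should be ion-pair-like, with a partly cyanide-like C2. The forecaster reasoned that this separation of charge should bring the barrier below that of a plain alkyl shift. The step would still have to pay for that separation, with nothing around it to help. The forecaster expected C7-C2 to break ahead of the formation of C4-C2 in one smooth event. The forecaster judged the step close to thermoneutral, so the transition state should lie midway between the two ends.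

Now to the calculation. Energies are given in electronic energy at B3LYP-D3(BJ)/def2-SVP in the gas phase, unless something else is named, and a barrier is counted from the minimum at the reactant end of the path. By bond order is meant the Wiberg bond order in the IAO basis, by charge the IAO charge.

The two bonds to watch on the climb are C4-C2 and C7-C2: 26% into the stretch of the path in which the bonds change, the electronic energy at B3LYP-D3(BJ)/def2-SVP in the gas phase stands at 64.0 kcal/mol above the minimum at the reactant end of the path; C4-C2 is 1.88 Å long (bond order 0.34), C7-C2 is 1.54 Å long (0.97). At the saddle point the reacting atoms form a ring of four atoms.

Where does the transition state lie? The transition state lies at 51% of the stretch of the path in which the bonds change. The blind forecast that the transition state would be central holds: judged by how far the bond changes have come at the transition state, 51% on average (under 40% early, over 60% late), the transition state is central; the per cent of the stretch says where it lies on the way, which is another measure.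

How high is the barrier? The calculation arrives at a barrier of 81.6 kcal/mol in electronic energy above the minimum at the reactant end of the path at ωB97M-V/def2-TZVP//B3LYP-D3(BJ)/def2-SVP in the gas phase. Beside it stands a barrier of 81.8 kcal/mol in electronic energy above the minimum at the reactant end of the path at B3LYP-D3(BJ)/def2-SVP in the gas phase. On the height, the blind forecast of 30.0 kcal/mol for the barrier in electronic energy above the minimum at the reactant end of the path at B3LYP-D3(BJ)/def2-SVP in the gas phase came out 51.8 kcal/mol too low.

Do C4-C2 and C7-C2 change together or one after the other? C4-C2 is half changed at 39% of the stretch of the path in which the bonds change, and C7-C2 is half changed at 61% of that stretch. C4-C2 is further along than C7-C2 at the transition state. The blind forecast that C7-C2 would change before C4-C2 along the path is one that the numbers lean against: they put C4-C2 ahead, though not by enough on every measure for a firm call.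

As for the course of the path as a whole, the forecast that the path would run in one stage holds: the path runs in one stage.

Next come C4-C2 and C7-C2 once again: 98% into the stretch of the path in which the bonds change, the electronic energy at B3LYP-D3(BJ)/def2-SVP in the gas phase stands at 42.4 kcal/mol above the minimum at the reactant end of the path; C4-C2 is 1.48 Å long (bond order 1.01), C7-C2 is 2.17 Å long (0.11). The point at 98% of that stretch is not the path's end: its energy stands 41.5 kcal/mol above the minimum at the product end of the path. The step has a reaction energy in electronic energy between the minima at the two ends of the path at B3LYP-D3(BJ)/def2-SVP in the gas phase that comes to 0.9 kcal/mol.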